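Exam question: for the step `C=CC[N:2]=[N+:3]=[N-:5].COC(OC)[C:1]#[CH:6]>>C=CC[n:2]1[n:3][n:5][c:1](C(OC)OC)[cH:6]1`, which bonds change, how far have they come at the transition state, how high is the barrier, and where does the step end?

Begin with the frontier orbitals of the two molecules. Partner A is `C=CC[N:2]=[N+:3]=[N-:5]`, which bears N2, N3 and N5, and partner B is `[CH:6]#[C:1]C(OC)OC`, which bears C1 and C6. Partner A has the HOMO of partner A at -7.1 eV at B3LYP-D3(BJ)/def2-SVP and the LUMO of partner A at -0.8 eV at B3LYP-D3(BJ)/def2-SVP. Partner B has the HOMO of partner B at -7.5 eV at B3LYP-D3(BJ)/def2-SVP and the LUMO of partner B at 0.7 eV at B3LYP-D3(BJ)/def2-SVP. Which pairing of a filled orbital on one molecule with an empty orbital on the other has the smaller gap? The gap from the HOMO of partner A to the LUMO of partner B at B3LYP-D3(BJ)/def2-SVP, 7.8 eV, is larger than the gap from the HOMO of partner B to the LUMO of partner A at B3LYP-D3(BJ)/def2-SVP, 6.7 eV.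

The step drawn here, read from left to right, is a 1,3-dipolar cycloaddition of an azide to an alkyne.

What must change in the drawing? The product as drawn holds a five-membered ring. Two bonds must form, N2-C6 and N5-C1. N2 bears the allyl group, C1 bears the dimethoxymethyl group, and C6 bears a hydrogen. Do the two new bonds reach the same length at the saddle point? N2-C6 at the transition state, 2.16 Å, is shorter than N5-C1, 2.20 Å.

How far has each bond come? Bond orders are Wiberg bond orders in the IAO basis and charges are IAO charges, at B3LYP-D3(BJ)/def2-SVP. The saddle point has N2-C6 with a bond order of 0.29 at the transition state and N5-C1 with a bond order of 0.28. The other bonds of the ring appear as N2-N3 with a bond order of 1.45, N3-N5 with a bond order of 2.14 and C6-C1 with a bond order of 2.55. On average the two forming bonds stand at 22% of their change in bond order. Does one new bond run ahead of the other? Along the path N2-C6 and N5-C1 change together, and along the path the bonds change in one stage. Where on the path does the saddle point lie? In the calculation, this is an early transition state.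

What happens to the charge on the two end nitrogens of partner A? The path begins with N2 with a charge of -0.28 e at the reactant end of the path and N5 with a charge of -0.21 e. The saddle point carries N2 with a charge of -0.20 e at the transition state and N5 with a charge of -0.16 e.

Now the energies. Energies are given in electronic energy at PBE0-D3(BJ)/def2-SVP//B3LYP-D3(BJ)/def2-SVP in the gas phase and a barrier is counted from the complex of the two partners, unless something else is named. How high is the barrier? The computed climb is an 18.3 kcal/mol barrier above the complex of the two partners, in electronic energy at PBE0-D3(BJ)/def2-SVP//B3LYP-D3(BJ)/def2-SVP in the gas phase. What does it cost to bend each partner into shape? The electronic distortion energy of partner A at B3LYP-D3(BJ)/def2-SVP in the gas phase, 18.4 kcal/mol, is larger than that of partner B, 7.5 kcal/mol. Where does the step end? The triazole ring product stands at the close of the path, with a reaction energy that comes to -81.8 kcal/mol between the minima at the two ends of the path, in electronic energy at PBE0-D3(BJ)/def2-SVP//B3LYP-D3(BJ)/def2-SVP in the gas phase. On the same geometries the more reliable ωB97M-V/def2-TZVP gives this step a barrier of 22.4 kcal/mol and a reaction energy of -74.1 kcal/mol.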